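Start with the groups on and next to the reacting atoms in `C[C:13]1=[CH:7][CH2:6][CH2:5][CH:9]=[C:11]1C=O.O=C1OC(=O)[CH:1]=[CH:4]1>>C[c:13]1[cH:7][cH:6][cH:5][cH:9][c:11]1C=O.O=C1OC(=O)[CH2:1][CH2:4]1`. As drawn, from left to right, this step is a transfer of two hydrogens from a dihydroarene to an alkene, drawn as one step. The dihydroarene is a six-membered carbon ring with two neighbouring methylene carbons, C6 and C5; C6 carries H6 and C5 carries H5. C6 is bonded to C7 and C5 to C9, and each of these two ring carbons carries one hydrogen. C7 is double-bonded to C13, which carries a methyl group. C9 is double-bonded to C11, which carries a formyl group. A single bond joins C13 and C11. The alkene is a five-membered cyclic anhydride. Its carbons C1 and C4 each carry one hydrogen and each are bonded to a carbonyl carbon, and a ring oxygen links the two carbonyl carbons. On the product side, the six-membered ring is a benzene ring and the anhydride ring is saturated, with a methylene carbon at C1 and another at C4. H6 passes from C6 to C4: H6-C6 is lost and H6-C4 forms. H5 passes from C5 to C1: C5-H5 is lost and H5-C1 forms. C4-C1 drops to a single bond. C6-C5, C6-C7 and C5-C9 gain double-bond character as bonds of the benzene ring. C13-C7 and C9-C11, drawn double in the dihydroarene, are bonds of that benzene ring in the product. The two levels differ in how the energy is computed, not in the structures: the geometries are those of B3LYP-D3(BJ)/def2-SVP; electronic energies in the gas phase are used throughout; by reaction energy is meant the difference between the separate, relaxed molecules of the two sides. This step's reaction energy reads -37.6 kcal/mol at M06-2X/def2-TZVP and -37.0 kcal/mol at ωB97M-V/def2-TZVP; the shift is +0.6 kcal/mol. For this class (50 counted steps), shifts run from +0.4 kcal/mol to +0.9 kcal/mol in eight cases of ten, with a median of +0.6 kcal/mol; this step, one of those counted, lies inside that span. Given a further step of the class, add 0.6 kcal/mol to its reaction energy at M06-2X/def2-TZVP to estimate the one at ωB97M-V/def2-TZVP, usually to within 0.3 kcal/mol, as far as that span reaches from the median; what the margin covers is the shift's spread among the counted steps, not the error of either level. On this step -37.6 kcal/mol plus 0.6 kcal/mol gives -37.0 kcal/mol, which is the value computed at ωB97M-V/def2-TZVP to the tenth; without the median shift the two values lie 0.6 kcal/mol apart.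

How often such an estimate holds was counted on some computed cases of the class; for further cases it may hold less often.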